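`COc1cccc([NH2+:4][BH3-:9])c1.FC[CH:3]=[O:6]`

Let us put on the board what has to happen: we have to make H4-O6 and H9-C3 and to break H4-N4 and B9-H9, in the reaction `COc1cccc([NH2+:4][BH3-:9])c1.FC[CH:3]=[O:6]>>COc1cccc([NH:4][BH2:9])c1.FC[CH2:3][OH:6]`. Let us read the left side slowly. N4 carries the aromatic ring, H4 and B9, and as drawn it has a formal plus charge. B9 carries H9 and two further hydrogens, and as drawn it has a formal minus charge. The ring bears a methoxy group meta to N4. In the other molecule, C3 bears a hydrogen and a fluoromethyl group and is doubly bonded to O6. On the right side of the arrow, the former H9 is bonded to C3 and the former H4 to O6, and C3-O6 drops to a single bond. H4 is leaving nitrogen for oxygen, H9 is leaving boron for carbon. Both formal charges are gone from the drawing on the right.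

As drawn, from left to right, this step is a transfer of two hydrogens from an amine borane to a carbonyl group.

So we have two hydrogens travelling, each to a new atom, and we want to follow them along the path. We need to agree on our terms before we put numbers on the board. We fix the setting, unless another is named: electronic energy, B3LYP-D3(BJ)/def2-SVP, the gas phase, with a barrier measured from the complex of the two partners. By bond order is meant the Wiberg bond order in the IAO basis, by charge the IAO charge.

Where does the transition state lie? The transition state is reached at 40% of the stretch of the path in which the bonds change. How far have the forming and breaking bonds come at that point? Early or late is judged here by the bond orders: on average the four forming and breaking bonds have come 34% of their way at the transition state (early under 40%, late over 60%), which makes it early; the place on the way, in per cent of the stretch, is a second measure. Now we look at the two bonds to H4 and the two bonds to H9 at that same place: at 40% of the stretch of the path in which the bonds change, the electronic energy at B3LYP-D3(BJ)/def2-SVP in the gas phase is 6.9 kcal/mol above the complex of the two partners, with H4-O6 at 1.42 Å (bond order 0.25), H9-C3 at 1.40 Å (0.40), H4-N4 at 1.12 Å (0.64), B9-H9 at 1.35 Å (0.53). For the two bonds to H9, at the transition state, B9-H9 and H9-C3 are about equally far along. For the two bonds to H4, H4-O6 and H4-N4 are about equally far along at the transition state.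

How high is the climb? The calculation finds a barrier of 6.9 kcal/mol in electronic energy above the complex of the two partners at B3LYP-D3(BJ)/def2-SVP in the gas phase. Right beside it stands a barrier of 11.7 kcal/mol in electronic energy above the complex of the two partners at ωB97M-V/def2-TZVP//B3LYP-D3(BJ)/def2-SVP in the gas phase. Along the path the bonds change in one stage.

Then we return to H9-C3 and H4-O6, and to B9-H9 and H4-N4: at 97% of the stretch of the path in which the bonds change, the electronic energy at B3LYP-D3(BJ)/def2-SVP in the gas phase is 15.1 kcal/mol below the complex of the two partners, with H4-O6 at 0.97 Å (bond order 0.80), H9-C3 at 1.11 Å (0.90), H4-N4 at 1.91 Å (0.07), B9-H9 at 2.09 Å (0.04). From the point at 97% of that stretch the energy has 9.5 kcal/mol yet to fall to the minimum at the product end of the path. The calculation gives a reaction energy of -24.6 kcal/mol in electronic energy between the minima at the two ends of the path at B3LYP-D3(BJ)/def2-SVP in the gas phase.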